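Student: What happens to the bonds when this molecule turns into a ring, `C[C:6](=[O:4])[N-:7][N+:1]#[C:5]c1ccccc1F>>C[c:6]1[o:4][c:5](-c2ccccc2F)[n:1][n:7]1`?

Tutor: One bond has to be made, C5-O4, and that bond closes the ring. No bond has to be broken outright. Other bonds change only in order, and by bond order is meant the Wiberg bond order in the IAO basis.

Read the left side atom by atom. C6 carries a methyl group, is double-bonded to O4 and is single-bonded to N7. N7 has the formal negative charge and is joined to N1, which has the formal positive charge. N1 is triple-bonded to C5, and C5 bears the benzene ring with its fluorine. The two ends of this chain are O4 and C5.

Now read the right side. The product has a five-membered ring with two nitrogens, one oxygen and two carbons, and the formal charges are gone. The methyl group stays on C6, and the fluorinated benzene ring stays on C5. C6-O4 drops to a single bond, and N7-C6 rises to a double bond. C5-N1 is a triple bond on the left and a double bond in the drawn ring.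

As drawn, from left to right, this step is a ring closure of an N-acyl nitrile imine to a 1,3,4-oxadiazole.

What is open is the path: the place of the transition state and its height. We need a footing for the numbers. The level is B3LYP-D3(BJ)/def2-SVP in the gas phase and the energies are given in electronic energy, unless something else is named; a barrier is counted from the minimum at the reactant end of the path. Along the path the bonds change in one stage.

Now watch C5 and O4, the two atoms of the new bond, starting from the reactant end. 3% into the stretch of the path in which the bonds change, the electronic energy at B3LYP-D3(BJ)/def2-SVP in the gas phase stands at 5.0 kcal/mol above the minimum at the reactant end of the path; C5-O4 is 2.57 Å long (bond order 0.10).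

Where does the transition state lie? The transition state lies at 30% of the stretch of the path in which the bonds change.

How far has the bond change come there? Judged by how far the bond change has come at the transition state, 17% (under 40% early, over 60% late), the transition state is early; the per cent of the stretch says where it lies on the way, which is another measure.

And how high does the path stand at that point? The climb comes out as a 6.3 kcal/mol barrier in electronic energy above the minimum at the reactant end of the path at B3LYP-D3(BJ)/def2-SVP in the gas phase. Beside it stands a 4.6 kcal/mol barrier in electronic energy above the minimum at the reactant end of the path at ωB97M-V/def2-TZVP//B3LYP-D3(BJ)/def2-SVP in the gas phase.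

Keep your eye on C5 and O4 once more. 51% into the stretch of the path in which the bonds change, the electronic energy at B3LYP-D3(BJ)/def2-SVP in the gas phase stands at 4.5 kcal/mol above the minimum at the reactant end of the path; C5-O4 is 2.07 Å long (bond order 0.40). The point at 51% of that stretch is not the path's end: its energy stands 35.2 kcal/mol above the minimum at the product end of the path. For the step, the calculation finds a -30.7 kcal/mol reaction energy in electronic energy between the minima at the two ends of the path at B3LYP-D3(BJ)/def2-SVP in the gas phase. With the geometries unchanged, a better level, ωB97M-V/def2-TZVP, gives this step a reaction energy of -39.7 kcal/mol.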